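Let us start with what is drawn. In `CC(=O)[N-:5][N+:7](C)=[CH2:1]` the methylene carbon C1 is doubly bonded to the cationic N7, which carries a methyl group, and N7 is joined to the anionic N5, which carries an acetyl group. In `CN(C)[CH:8]=[CH2:6]` the alkene carbon C8 bears a dimethylamino group, and C6 is an unsubstituted methylene end. The product `CC(=O)[N:5]1[N:7](C)[CH2:1][CH2:6][C@@H:8]1N(C)C` is a five-membered ring with two adjacent nitrogens. C1-C6 forms and N5-C8 forms, while C1-N7 drops to a single bond and C6-C8 drops to a single bond.

Now, what would one say without a computer? The forecaster reasoned that the amino group makes the alkene electron rich, with its reactive weight on the unsubstituted carbon. It reasoned that the acetyl group draws density out of the three-atom partner and makes the methylene carbon its electrophilic end. With the two partners so well paired, the barrier was expected to lie below that of a nonpolar cycloaddition. For the reaction energy, the forecaster argued that trading two pi bonds for two sigma bonds in an unstrained ring should release a lot. It thought that the lost delocalisation in both partners and the repulsion between neighbouring nitrogen lone pairs would take some of that back.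

Before any energy we fix our convention: barriers are counted from the separated molecules; unless something else is named they are given in electronic energy, in the gas phase, at ωB97M-V/def2-TZVP//B3LYP-D3(BJ)/def2-SVP. For the saddle point, which is endo, the calculation gives a 6.8 kcal/mol barrier in electronic energy above the separated molecules at ωB97M-V/def2-TZVP//B3LYP-D3(BJ)/def2-SVP in the gas phase. On the height of that climb, the blind forecast of 11.0 kcal/mol for the barrier in electronic energy above the separated molecules at ωB97M-V/def2-TZVP//B3LYP-D3(BJ)/def2-SVP in the gas phase was 4.2 kcal/mol too high. The blind forecast of -38.0 kcal/mol for the reaction energy in electronic energy between the separate, relaxed molecules of the two sides at ωB97M-V/def2-TZVP//B3LYP-D3(BJ)/def2-SVP in the gas phase was 9.6 kcal/mol too high.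

The same saddle point carries other numbers, and we walk through them in turn. As a start, going from electronic energy to electronic energy with zero-point energy at B3LYP-D3(BJ)/def2-SVP in the gas phase raises the barrier, counted from the separated molecules, by 1.7 kcal/mol. With thermal terms, going from electronic energy to enthalpy at B3LYP-D3(BJ)/def2-SVP in the gas phase raises the barrier, counted from the separated molecules, by 1.1 kcal/mol. The next rung on our board is a 21.9 kcal/mol barrier in free energy (harmonic, 1 atm) above the separated molecules at ωB97M-V/def2-TZVP//B3LYP-D3(BJ)/def2-SVP in the gas phase. Treating the soft vibrations differently, we get a 22.2 kcal/mol barrier in free energy (low modes after Grimme, 1 atm) above the separated molecules at ωB97M-V/def2-TZVP//B3LYP-D3(BJ)/def2-SVP in the gas phase. The standard state for a dissolved species fixes every partner at unit molar concentration, whereas the gas convention fixes unit pressure. With that last change of convention we write down a 20.3 kcal/mol barrier in free energy (low modes after Grimme, 1 M) above the separated molecules at ωB97M-V/def2-TZVP//B3LYP-D3(BJ)/def2-SVP in the gas phase.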